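The bonds that have to be made and broken are named by the atom labels of the drawn reaction, `COC[C@H:9]1[O:6][O:3][O:7][C@@H:2]1C>>C/[CH:2]=[O+:7]/[O-:3].COC[CH:9]=[O:6]`. As drawn, from left to right, this step is a cycloreversion of a primary ozonide to a carbonyl oxide and a carbonyl compound. The reactant `COC[C@H:9]1[O:6][O:3][O:7][C@@H:2]1C` is a five-membered ring of C2, O7, O3, O6 and C9, in which three oxygen atoms stand in a row between two directly bonded carbons. C2 carries a methyl group and one hydrogen; C9 carries a methoxymethyl group and one hydrogen. Two ring bonds break, C2-C9 and O3-O6, and the ring comes apart into two molecules. C2-O7 rises to a double bond. O6-C9 rises to a double bond. One product, `C/[CH:2]=[O+:7]/[O-:3]`, is the carbonyl oxide, a chain of C2, O7 and O3 with a formal positive charge on O7 and a formal negative charge on the terminal O3. The other product, `COC[CH:9]=[O:6]`, is methoxyacetaldehyde, with C9 as its aldehyde carbon.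

The geometries come from B3LYP-D3(BJ)/def2-SVP and stay the same at both levels; reaction energies are differences between the separate, relaxed molecules of the two sides; the energies are electronic, in the gas phase. The reaction energy of this step is 7.1 kcal/mol at M06-2X/def2-TZVP, 8.2 kcal/mol at ωB97M-V/def2-TZVP; the shift is +1.1 kcal/mol. For this class (31 counted steps), the median shift is +0.8 kcal/mol, with eight of ten between +0.4 kcal/mol and +1.1 kcal/mol; this step, one of those counted, lies at the upper end of that span. For a further step in this class, the reaction energy at ωB97M-V/def2-TZVP is estimated as the one at M06-2X/def2-TZVP plus 0.8 kcal/mol, with a margin of 0.4 kcal/mol, that span's farthest reach from its median; that margin is on the change of level alone. On this step: 7.1 kcal/mol plus 0.8 kcal/mol gives 7.9 kcal/mol, where ωB97M-V/def2-TZVP gives 8.2 kcal/mol; 0.3 kcal/mol apart, inside the margin.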